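Let us put the two molecules on the board. We have `C[C:7]#[N+:1][CH2-:2]`, with a formal positive charge on N1 and a formal negative charge on the methylene end C2, and we have `C[C:8]#[C:9]CC#N`, whose triple bond C8-C9 carries a methyl group on C8 and a cyanomethyl group on C9. Two new carbon-carbon bonds have to form, one from C7 and one from C2. Each end of the triple bond can take either of them, and that choice is the fork.

Path 2 is drawn as `C[C:7]#[N+:1][CH2-:2].C[C:8]#[C:9]CC#N>>C[C:7]1=[N:1][CH2:2][C:8](C)=[C:9]1CC#N`. Here C7-C9 forms and C2-C8 forms. In this product the methyl group on C8 stands next to the ring methylene C2, and the cyanomethyl group on C9 stands next to C7. Path 1 is drawn as `C[C:7]#[N+:1][CH2-:2].C[C:8]#[C:9]CC#N>>C[C:7]1=[N:1][CH2:2][C:9](CC#N)=[C:8]1C`. Here C7-C8 forms and C2-C9 forms, and the two groups trade places on the ring. Each product holds a five-membered ring, and the old triple bonds C8-C9 and N1-C7 are drawn as double bonds in both.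

We have several open questions on the board. How far has each new bond come at each transition state? Does one new bond run ahead of its partner? How high is each barrier, and do the two products differ in energy?

We begin with the bonds, and we need our terms for that: by bond order is meant the Wiberg bond order in the IAO basis, by charge the IAO charge, at B3LYP-D3(BJ)/def2-SVP. Taking path 2 as drawn, C7-C9 has covered 19% of the way to its product bond order at the transition state of path 2, and C2-C8 has covered 20% of the way to its product bond order. Now we turn to the other pairing, where C7-C8 has covered 18% of the way to its product bond order at the transition state of path 1, and C2-C9 has covered 18% of the way to its product bond order.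

Now we come to the heights of the two saddle points. The level is ωB97M-V/def2-TZVP//B3LYP-D3(BJ)/def2-SVP in the gas phase, the energies are given in electronic energy and a barrier is counted from the separated molecules, unless something else is named. Setting the two paths side by side, from path 1 to path 2 the barrier in electronic energy above the separated molecules at ωB97M-V/def2-TZVP//B3LYP-D3(BJ)/def2-SVP in the gas phase goes down by 1.4 kcal/mol, from 8.7 kcal/mol to 7.3 kcal/mol. Path 2 is favoured over path 1, of the paths computed.

Where do the two transition states differ? We start with the balance between the new bonds in each. At the transition state of path 2, C2-C8 and C7-C9 are about equally far along, and at the transition state of path 1, C2-C9 and C7-C8 are about equally far along. And where do they stand along the path? The transition state is early in both paths.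

What about the charges on the two ends of the first molecule? The two paths are about the same in the charge on C7 and the charge on C2, all at the transition state.

Which charges do we write up next? We take the two carbons of the old triple bond, C9 and then C8. The calculation has -0.10 e on C9 at the transition state of path 2 and -0.06 e on C8. For the other pairing, the same two carbons carry -0.11 e on C9 at the transition state of path 1 and -0.04 e on C8.

Now we look at the two products on the board. The reaction energy in electronic energy between the separate, relaxed molecules of the two sides at ωB97M-V/def2-TZVP//B3LYP-D3(BJ)/def2-SVP in the gas phase on path 1, -97.1 kcal/mol, and that on path 2, -97.7 kcal/mol, are about the same.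

A second pair of barriers stands beside the first: the barrier in electronic energy above the separated molecules at B3LYP-D3(BJ)/def2-SVP in the gas phase on path 1, 6.1 kcal/mol, is higher than that on path 2, 4.5 kcal/mol.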